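Let us begin with what we have drawn on the board: `Clc1c(/[CH:5]=[CH:7]/C(=O)OCCc2ccccc2)cccc1.[CH:2]1[CH:6]=[CH:9]C[CH:1]=1.N(c1cc(cc(C(F)(F)F)c1)C(F)(F)F)C(=S)Nc1cc(cc(C(F)(F)F)c1)C(F)(F)F>>[CH:6]1=[CH:2][C@@H:1]2[C@@H:7]([C@H:5]([C@H:9]1C2)c1c(Cl)cccc1)C(=O)OCCc1ccccc1.FC(c1cc(cc(C(F)(F)F)c1)NC(Nc1cc(C(F)(F)F)cc(c1)C(F)(F)F)=S)(F)F`. On the left we have three molecules. The substrate has a carbon-carbon double bond, C7-C5, with the ester group on C7 and a chlorinated benzene ring on C5. The cyclopentadiene holds C9, C6, C2 and C1 in its ring, together with one methylene carbon. The diaryl thiourea appears unchanged on both sides. In the product, C5-C9 and C7-C1 are new bonds, and C6-C2 turns into a double bond. C7-C5 falls to a single bond, C9-C6 falls to a single bond, and C2-C1 drops to a single bond.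

Read left to right, the step is a Diels-Alder reaction of an unsaturated carbonyl compound with a thiourea beside it.

Before we look at any numbers, let us hear how a blind forecast went. The forecaster saw the structures, the bonds that change, the method and the questions, and no number. The forecaster pictured the diaryl thiourea binding the ester carbonyl oxygen through its two nitrogen hydrogens and lowering the acceptor orbital of the alkene. It reasoned that a single ester group would be a modest acceptor. The forecaster assumed that conjugation between the ring at C5 and the double bond would be lost at the saddle point. The ortho chlorine was expected to twist that ring and hinder the approach of the diene. The forecaster thought the thiourea would give back some of this cost. It also reasoned that the partners would begin well associated, so little of that association energy would offset the barrier. The forecaster concluded with one figure for the barrier.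

For the two new bonds, the forecaster argued that C5 would be the electrophilic end of the polarised alkene, and that the bound carbonyl would sharpen this polarisation because negative charge would build toward C7. It expected C5-C9 to run ahead of C7-C1. The forecaster reasoned that the aryl group at C5 would work against this, so the imbalance should stay moderate. It guessed a length for each of the two new bonds at the transition state.

Now we turn to the calculation. The origin of energies and structures is the neural network potential OrbMol v2. The potential imitates ωB97M-V with def2-TZVPD. Geometries and energies both carry a correction from a small network trained on like steps at the potential's target DFT level. The measure is gas-phase electronic energy, from the path's first minimum; at the reactant end the molecules form a single complex.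

How high is the climb? The computation gives a barrier that comes to 20.8 kcal/mol. The blind guess of 19.0 kcal/mol for the barrier came out 1.8 kcal/mol too low. For the reaction as a whole we have a -17.3 kcal/mol reaction energy, from one end of the path to the other, the products staying together as one complex. The start is one located arrangement of the partners, in one conformer, which need not be the lowest.

Next come the bonds at the transition state. The Wiberg bond orders are those of GFN2-xTB. The two new bonds show a bond order of 0.41 for C5-C9 at the transition state and a bond order of 0.26 for C7-C1. The three bonds drawn double in the reactants show a bond order of 1.37 for C7-C5, a bond order of 1.39 for C9-C6 and a bond order of 1.47 for C2-C1. The bond drawn single in the cyclopentadiene shows a bond order of 1.42 for C6-C2.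

What about the distances? The optimised product has C5-C9 measuring 1.58 Å at the product end and C7-C1 at 1.58 Å at the end of the path. The saddle point has C5-C9 at 2.05 Å. The guess of 2.13 Å for C5-C9 ended up 0.08 Å too long. The other new bond shows C7-C1 measuring 2.34 Å in the transition state. The forecast of 2.42 Å for C7-C1 lay 0.08 Å too long. A hydrogen bond that is not drawn joins a hydrogen on nitrogen of the diaryl thiourea to a carbonyl oxygen at all three points. Not drawn is a hydrogen bond at all three points, from another hydrogen on nitrogen of the diaryl thiourea to a carbonyl oxygen. The carbonyl group on the alkene lies under the diene (endo), and the other approach is not told here.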